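Bonds first, straight from the step: `[Rh+2:4]<-1<-2<-3<-4([O:1]C(=[O:3])C)(<-[c]5([c-]1(C)[c]4([c]3(C)[c]52C)C)C)<-[n:5]1c(-c2[cH:6]c(F)c(F)cc2)cc(-c2ccccc2)c2c1cccn2>>[Rh+2:4]<-1<-2<-3<-4<-5(<-[O:1]=C(C)[OH:3])(<-[c]6([c]4(C)[c]1(C)[c]2([c-]63C)C)C)[c:6]1c(-c2[n:5]5c3c(c(-c4ccccc4)c2)nccc3)ccc(F)c1F`. In the drawing Rh4-C6 and H6-O3 form while C6-H6 breaks. In kind, the step is a metalation of an aromatic carbon by rhodium, with the proton passed to a bound carboxylate. The ligands on Rh4 at the start include pentamethylcyclopentadienyl and acetate, and N5 of the fused ring system sits on the metal too, with the acetate held through O1 and O3 left free. Both energies and geometries rest on OrbMol v2, which is a neural network potential. The drawing leaves it out, but at the start C6 is in contact with Rh4. Opening the carboxylate chelate comes before this step and is not in the barrier. The whole is a singly charged cation, taken without a counterion.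

The forecast saw a note on the starting form, the drawing and the kind of step, and no number. The forecaster pictured the free O3 taking H6 through a compact ring-shaped arrangement, and put much of the cost into rotating the aryl group toward the plane of the nitrogen ring and pulling C6 into the metal's coordination sphere from a weak contact. The cationic rhodium centre looked strongly electrophilic, and the fluorine-bearing carbon beside C6 looked set to acidify H6 and strengthen the new metal-aryl bond, and both effects pointed to a cheaper step. Against that, the forecaster weighed the fused ring beside N5 crowding the methylated ring, and settled on a middling barrier. For the end, the forecaster saw a strong new bond and a new chelate ring, but also a neutral acid that was a poor ligand and some leftover chelate strain, and expected only a slightly downhill step. At the saddle point, the forecaster pictured the bond from Rh4 to C6 nearly formed and C6-H6 well stretched, with the proton about midway to O3 and slightly nearer carbon.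

Now for what the calculation found, energies first. OrbMol v2 aims to copy ωB97M-V/def2-TZVPD; a small network taught at this level on similar steps corrected its electronic energies. Electronic energies hold no zero-point energy, and a hydrogen moves in this step. The scale is gas-phase electronic energy, from the first minimum. The step costs a 4.3 kcal/mol barrier. The path was followed from a single initial conformer. The guess of 12.0 kcal/mol for the barrier came out 7.7 kcal/mol too high. The end lies 12.5 kcal/mol below the start, and that leaves 16.8 kcal/mol for the reverse step. The guess for end minus start, -3.0 kcal/mol, ended up 9.5 kcal/mol too high.

In the final form, acetic acid stays on Rh4 through O1, with the former H6 now on O3, and C6 and N5 share the metal in one chelate ring. On to the atoms, starting with the metal and the carbon it takes up. At the top of the barrier Rh4-C6 stands at 2.24 Å; it is 2.56 Å in the starting form and 2.04 Å in the final form. For Rh4-C6 in the transition state the forecast stood at 2.20 Å, 0.04 Å too short. Next comes the proton's departure from its carbon. C6-H6 goes from 1.10 Å in the starting form to 1.30 Å at the top of the barrier. The guess for C6-H6 at the transition state, 1.33 Å, proved 0.03 Å too long. Its arrival on the oxygen completes the transfer. At the top of the barrier H6-O3 is 1.35 Å, in the final form 0.98 Å. At the top of the barrier the angle C6-H6-O3 comes to 167°. How do the metal's other contacts behave along the way? Rh4-N5 goes from 2.14 Å in the starting form to 2.12 Å at the top of the barrier and to 2.11 Å in the final form. At the top of the barrier Rh4-O1 comes to 2.10 Å; it is 2.05 Å in the starting form and 2.17 Å in the final form. Last, the angles around the metal: the angle O1-Rh4-C6 measures 100° at the top of the barrier, and the angle N5-Rh4-C6 goes from 76° at the top of the barrier to 78° in the final form.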